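Question: how high is the barrier for the splitting of `C[c:8]1[n:2][cH:6][n:7][o:1]1` into `CC#N` and `C#[N+][O-]`, and what does the transition state look like?

The forecaster could see the drawn structures, the list of bonds that change, the level of theory and the medium. No energy, distance or bond order from the calculation was open to it. What anyone can read off the drawing is this. The reactant is a five-membered ring made of O1, N7, C6, N2 and C8, with a methyl group on C8 and a hydrogen on C6. In the labelled form the step is `C[c:8]1[n:2][cH:6][n:7][o:1]1>>C[C:8]#[N:2].[N+:7]([O-:1])#[CH:6]`. N2-C6 breaks and C8-O1 breaks, and no new bond forms. C8 and N2 leave with the methyl group as one fragment. C6, N7 and O1 leave as the other. The reacting atoms form a ring of five atoms at the transition state.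

From these structures the forecaster reasoned that the ring would give up its special stability as it opens. It reasoned that the fragment made of C6, N7 and O1 would be high in energy, so the step should cost a great deal of energy. A fragmentation of that kind should have a transition state that looks like the two fragments, with both breaking bonds already stretched. The forecaster argued that the methyl group would do little to the barrier. It thought that such rings should resist this kind of splitting. It reasoned that the reverse addition would have a barrier of its own on top of the energy it releases, so the forward barrier was expected to be very high. On the distances, the forecaster mistook the breaking bond to oxygen for the weakest in the ring, which is in fact O1-N7, and held that the lone pairs on O1 would help C8-O1 go. It therefore expected C8-O1 to be the longer of the two breaking bonds at the saddle point. The forecaster thought that N2-C6 would be stronger and that C6 would have to rehybridize, so this distance was guessed to be the shorter one.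

Now the calculation. The ring starts with N2-C6 at 1.37 Å at the reactant end of the path and C8-O1 at 1.34 Å. The saddle point found by the calculation has N2-C6 at 1.99 Å and C8-O1 at 2.31 Å at the transition state, with a single imaginary frequency of 467i cm-1. As for the course of the reaction, the path runs in one stage. To describe the bonding, charges are IAO charges and bond orders are Wiberg bond orders in the IAO basis, at B3LYP-D3(BJ)/def2-SVP. By that count, N2-C6 has covered 72% of the way to its product bond order at the transition state, and C8-O1 has covered 83% of the way to its product bond order. The calculation also gives a synchronicity of 0.93 at the transition state.

The energies need a convention: barriers are counted from the minimum at the reactant end of the path; unless something else is named they are given in electronic energy, in the gas phase, at ωB97M-V/def2-TZVP//B3LYP-D3(BJ)/def2-SVP. The calculation gives a 74.3 kcal/mol barrier in electronic energy above the minimum at the reactant end of the path at ωB97M-V/def2-TZVP//B3LYP-D3(BJ)/def2-SVP in the gas phase. For the whole step it gives a reaction energy of 53.4 kcal/mol in electronic energy between the minima at the two ends of the path at ωB97M-V/def2-TZVP//B3LYP-D3(BJ)/def2-SVP in the gas phase.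

The verdicts go guess by guess. On the position of the saddle point, the blind forecast that the transition state would be late holds: the saddle point is late. On the carbon-nitrogen distance, the blind forecast of 2.02 Å for N2-C6 at the transition state came out 0.03 Å too long, which counts as a hit. On the carbon-oxygen distance, the forecast of 2.15 Å for C8-O1 came out 0.16 Å too short. On the energy, the blind forecast of 62.0 kcal/mol for the barrier in electronic energy above the minimum at the reactant end of the path at ωB97M-V/def2-TZVP//B3LYP-D3(BJ)/def2-SVP in the gas phase came out 12.3 kcal/mol too low.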